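Look with me at the step as drawn: `Fc1cc(F)cc(/[C:4]([CH:8]=[CH2:2])=[CH:5]/[CH:9]=[CH:3]\[CH3:6])c1>>Fc1cc(F)cc([C:4](=[CH:8]/[CH3:2])/[CH:5]=[CH:9]\[CH:3]=[CH2:6])c1`. What sits on the reacting atoms? C6 is a methyl carbon at one end of a chain of seven carbons, and it carries H6. C2 is the methylene end of a vinyl group at the other end of that chain. The aryl ring with its two fluorine atoms stands on neither of them: you find it on C4, inside the chain, where C5 and C8 are also attached.

What has to change? H6-C2 forms and H6-C6 breaks. You can also read the shift of the double bonds off the drawing: C8-C2 drops to a single bond, C4-C8 rises to a double bond, C5-C4 drops to a single bond, C9-C5 rises to a double bond, C3-C9 drops to a single bond, and C6-C3 rises to a double bond.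

As drawn, from left to right, this step is a [1,7]-sigmatropic hydrogen shift.

The saddle point and the minima on both sides were optimised at B3LYP-D3(BJ)/def2-SVP, and every other level here is a single point on those geometries. So you have two open questions. How high is the barrier, and how far does that number differ from level to level?

For the energies, the level is B3LYP-D3(BJ)/def2-SVP in the gas phase and the energies are given in electronic energy, unless something else is named; a barrier is counted from the reactant at its lowest located minimum. Start with the level of the geometries, where the calculation gives a 21.7 kcal/mol barrier in electronic energy above the reactant at its lowest located minimum at B3LYP-D3(BJ)/def2-SVP in the gas phase. Between the two sides you have a reaction energy in electronic energy between the separate, relaxed molecules of the two sides at B3LYP-D3(BJ)/def2-SVP in the gas phase that comes to 1.4 kcal/mol.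

Now keep the geometries and change the level. What does PBE0-D3(BJ)/def2-SVP give? On those geometries you get a 20.0 kcal/mol barrier in electronic energy above the reactant at its lowest located minimum at PBE0-D3(BJ)/def2-SVP//B3LYP-D3(BJ)/def2-SVP in the gas phase. For the two sides it yields a reaction energy in electronic energy between the separate, relaxed molecules of the two sides at PBE0-D3(BJ)/def2-SVP//B3LYP-D3(BJ)/def2-SVP in the gas phase that comes to 1.4 kcal/mol. Going from B3LYP-D3(BJ)/def2-SVP to PBE0-D3(BJ)/def2-SVP//B3LYP-D3(BJ)/def2-SVP, in electronic energy in the gas phase, lowers the barrier, counted from the reactant at its lowest located minimum, by 1.7 kcal/mol.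

And ωB97X-D/def2-SVP? On the same geometries you get a 23.7 kcal/mol barrier in electronic energy above the reactant at its lowest located minimum at ωB97X-D/def2-SVP//B3LYP-D3(BJ)/def2-SVP in the gas phase. The two sides are separated by a reaction energy in electronic energy between the separate, relaxed molecules of the two sides at ωB97X-D/def2-SVP//B3LYP-D3(BJ)/def2-SVP in the gas phase that comes to 0.8 kcal/mol. Going from B3LYP-D3(BJ)/def2-SVP to ωB97X-D/def2-SVP//B3LYP-D3(BJ)/def2-SVP, in electronic energy in the gas phase, raises the barrier, counted from the reactant at its lowest located minimum, by 2.0 kcal/mol.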